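Across this step every bond stays in place, and the start and the end are drawn alike. Each shows the passage of two linked aromatic rings through a common plane. A full answer reads each drawing first, naming the groups on the atoms beside the axis, and turns to the energies afterwards. OrbMol v2 (a neural network potential) gave coordinates and energies.

Take first `CCCCC[O:4][c:6]1cc2c([cH:1][c:2]1-[c:5]1[c:3](O)ccc(/C=C/C(=O)O)[cH:7]1)C(C)(C)CCC2(C)C`, case A, in which a benzene ring carrying a propenoic acid chain is joined to another benzene ring fused to a saturated carbon ring with methyl groups. The acid chain sits on the carbon bonded to C7, and the saturated ring is fused at the far edge of the ring that holds C2. O4 carries a pentyl chain. Next to the axis of case A, C3 bears a hydroxy group, C7 bears a hydrogen, C6 bears an ether oxygen and C1 bears a hydrogen. Going through the plane brings C6 of case A past C7 and C1 past C3. The twist about C2-C5 of case A is about 50° in the starting form, 2° at the top of the barrier and about 60° in the final form. The group joined through O4-C6 of case A turns as well. Where C6 of case A passes C7, O4···H7 closes to 1.93 Å at the top of the barrier.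

Next comes `CC[O:15][c:10]1ccn[cH:14][c:9]1-[c:12]1[n:11](-[c:16]2ccc(S(C)(=O)=O)cc2)cn[c:13]1Cl`, case B, in which a pyridine ring is joined to an imidazole ring. The pyridine nitrogen is bonded to C14, the further imidazole nitrogen is bonded to C13, O15 carries an ethyl group, and the aryl ring holds a methylsulfonyl group at its far end. Around C9-C12 of case B, C13 bears a chlorine, N11 bears an aryl ring, C10 bears an ether oxygen and C14 bears a hydrogen. In the flat form of case B C10 lines up with N11, and C14 with C13. The twist about C9-C12 of case B moves from about 55° through 6° at the top of the barrier to about 55°. The group joined through N11-C16 of case B turns as well. Where C10 of case B passes N11, O15···C16 closes to 2.54 Å at the top of the barrier.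

Last stands `O=[N+]([O-])c1cc2c(cc1Cl)n[c:24](O)[c:19](-[c:22]1[cH:17]ccc[c:20]1Cl)[c:23]2[O:21]CC[C@@H]1CCCCN1`, case C, in which a quinoline ring is joined to a benzene ring. C24 is bonded to the quinoline nitrogen, and the nitro group and the chlorine of the quinoline sit on its benzene half, far from the axis. O21 leads through an ethylene link to a piperidine ring, reaching it at the carbon beside its nitrogen. Next to the axis of case C, C24 bears a hydroxy group, C23 bears an ether oxygen, C17 bears a hydrogen and C20 bears a chlorine. At the top of the barrier C23 of case C faces C17 and C24 faces C20. The angle between the two ring planes of case C reads 7° at the top of the barrier, against about 70° in the starting form and about 65° in the final form. Where C23 of case C passes C17, O21···H17 closes to 2.06 Å at the top of the barrier. The potential was trained to match ωB97M-V/def2-TZVPD.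

How do the barriers of these molecules rank? The scale is gas-phase electronic energy, from the first minimum. The calculation opens with an 8.0 kcal/mol barrier for case A and continues with a barrier of 15.6 kcal/mol for case B. It ends on a barrier of 28.9 kcal/mol for case C. One starting conformer of each molecule was followed. The end minus the start of case A comes to 0.0 kcal/mol, and the two count as level. A single saddle point was computed for each molecule, and others may exist. Counted from the start, the final form of case B is 1.3 kcal/mol higher. The molecules differ in more than the groups next to the axis. End minus start of case C comes to 0.8 kcal/mol, and the two count as level. Ranked by rising barrier: case A, case B, case C.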